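The forecaster could see the drawn structures, the bonds that change, the level and the medium, and it could see no energy or length from the calculation. The step on the page is `C1(C[N:2](CC)CC)C(=O)[C@H](O[C@H](OC)C=1)C1CCCCC1.[CH3:1][Br:7]>>C1([C@H](O[C@H](OC)C=C1C[N+:2](CC)(CC)[CH3:1])C1CCCCC1)=O.[Br-:7]`. In kind, the step is an SN2 attack on an alkyl halide by a tertiary amine. The substrate is a six-membered ring with one ring oxygen, a ketone, a methoxy group and a cyclohexyl group. A methylene group joins this ring to N2, which bears two ethyl groups. The bromomethane offers C1, bonded to Br7. On the right, N2 is bonded to C1 and carries a positive charge, and Br7 stands alone as bromide. N2-C1 forms and C1-Br7 breaks.

From these structures the forecaster reasoned that N2 would attack C1 from the back side and push out bromide. It expected two neutral molecules to give an ion pair, at a real cost in separated charge. The forecaster argued that bromide would leave readily and that the open methyl carbon would help keep the barrier down. The forecaster thought the ethyl groups on N2 would help carry the new positive charge. It assumed that these same groups would impede the approach somewhat. The forecaster reasoned that the ketone would tug weakly on the nitrogen lone pair. It argued that the large substrate would make attractive contacts with the dipolar transition state, and that this would pull the barrier down. The forecaster pictured C1-Br7 strongly stretched at the transition state, with much ionic character. It expected N2-C1 to stay clearly longer there than the finished bond in the product.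

Now to the calculation. The neural network potential OrbMol v2 gave both energies and geometries. The scale is gas-phase electronic energy, from the separate molecules, where nothing else is named. For the height of the step, the computation returns a 21.2 kcal/mol barrier. The blind guess of 14.0 kcal/mol for the barrier lay 7.2 kcal/mol too low. A single initial conformer underlies the barrier.

Next comes the structure at the top of that climb. The charges and the Wiberg bond orders are from GFN2-xTB. The optimised structure has an N2-C1 bond order of 0.36 in the transition state and a C1-Br7 bond order of 0.58.

Now the lengths, beginning with the new bond. The computed structures show N2-C1 measuring 1.50 Å at the end of the path and N2-C1 measuring 2.00 Å at the saddle point. The guess of 2.08 Å for N2-C1 proved 0.08 Å too long.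

On the bromine side, the calculation shows a C1-Br7 length of 1.94 Å in the path's first minimum and C1-Br7 measuring 2.45 Å in the transition state. The forecast of 2.47 Å for C1-Br7 came out 0.02 Å too long. The potential approximates ωB97M-V with def2-TZVPD.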